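Let us begin with what is on the board: `CC(=O)N[c:6]1o[cH:9][cH:1][cH:8]1.c1coc(C[CH:7]=[O:2])c1>>CC(=O)N[C@@:6]12O[C@@H:9]([CH:1]=[CH:8]1)[O:2][C@@H:7]2Cc1ccco1`. One partner is `CC(=O)N[c:6]1[cH:8][cH:1][cH:9]o1`, a furan with an acetamido group on C6, while C9 is the unsubstituted ring carbon on the other side of the ring oxygen. The aldehyde brings its carbon C7 and its oxygen O2. Two bonds form: C6-C7 joins the aldehyde carbon to the substituted ring carbon, and C9-O2 joins the aldehyde oxygen to the ring. The reacting atoms form a ring of six atoms, and both members are exo. Next to C7 stands a methylene carbon. In the 2-furyl member, `[O:2]=[CH:7]Cc1ccco1`, that carbon bears a furan ring. In the fluoro member, `[O:2]=[CH:7]CF`, it bears a fluorine. So the one change sits next to C7, an atom that gains a bond.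

What would one expect from these structures alone? The forecaster reasoned that the barrier should depend mainly on how electron-poor C7 is. It argued that a fluorine on the neighbouring carbon would pull density strongly from C7. It thought that a furan ring would pull much less through the saturated link. The forecaster expected the larger group to gain a small dispersion advantage. The forecaster expected the fluoro member to have the lower barrier and guessed a figure for the gap.

The setting, unless another is named: electronic energy, ωB97M-V/def2-TZVP//B3LYP-D3(BJ)/def2-SVP, the gas phase, with a barrier measured from the separated molecules. The blind forecast that the fluoro member would have the lower barrier holds: the barrier in electronic energy above the separated molecules at ωB97M-V/def2-TZVP//B3LYP-D3(BJ)/def2-SVP in the gas phase for the fluoro member, 19.1 kcal/mol, is lower than that for the 2-furyl member, 21.8 kcal/mol. On the size of the gap, the blind forecast of 2.0 kcal/mol for the gap by which the fluoro member would lie below the other, both barriers taken in electronic energy above the separated molecules at ωB97M-V/def2-TZVP//B3LYP-D3(BJ)/def2-SVP in the gas phase, came out 0.7 kcal/mol too small, which counts as a hit. Read from one member to the other, the barrier in electronic energy above the separated molecules at ωB97M-V/def2-TZVP//B3LYP-D3(BJ)/def2-SVP in the gas phase of the fluoro member lies 2.7 kcal/mol below that of the 2-furyl member.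

Now we look at the two transition states. By bond order is meant the Wiberg bond order in the IAO basis, by charge the IAO charge, at B3LYP-D3(BJ)/def2-SVP. The fluorine stands one carbon away from C7. The bond to ask about is C6-C7, and then C9-O2. At the transition state of the 2-furyl member, C9-O2 is less advanced than C6-C7, and at the transition state of the fluoro member, C9-O2 is less advanced than C6-C7. Setting the two members side by side, the two members are about the same in the share of its change in bond order that C6-C7 has made, the share of its change in bond order that C9-O2 has made, the charge on C6, the charge on C9, the charge on C7 and the charge on O2, all at the transition state. As for the place of the saddle point along the path, the transition state is central in both members.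

Where does each step end? Comparing the two sides of each reaction, the reaction energy in electronic energy between the separate, relaxed molecules of the two sides at ωB97M-V/def2-TZVP//B3LYP-D3(BJ)/def2-SVP in the gas phase for the fluoro member, -4.0 kcal/mol, is lower than that for the 2-furyl member, -2.3 kcal/mol. Turning to the level used for the geometries, the barrier in electronic energy above the separated molecules at B3LYP-D3(BJ)/def2-SVP in the gas phase for the 2-furyl member, 19.8 kcal/mol, is higher than that for the fluoro member, 16.2 kcal/mol.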